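`C[C:3]#[N+:4][N-:5]c1ccccc1.c1coc([C:6]#[N:7])n1`

What has to happen for these two molecules to become one ring?

Start with the bonds. C3-N7 has to be made, and N5-C6 has to be made; none is drawn as broken outright. Here is the reaction as drawn: `C[C:3]#[N+:4][N-:5]c1ccccc1.c1coc([C:6]#[N:7])n1>>C[c:3]1[n:4][n:5](-c2ccccc2)[c:6](-c2ncco2)[n:7]1`. As drawn, from left to right, this step is a 1,3-dipolar cycloaddition of a nitrile imine to a cyano group.

Read the left side atom by atom. C3 carries a methyl group and is joined by a triple bond to N4. N4 bears a formal positive charge. Its neighbour N5 bears a formal negative charge and carries the phenyl ring. The chain C3, N4, N5 therefore has two ends, C3 and N5, and both of them are open to a new partner.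

The second molecule has a five-membered ring holding one oxygen and one nitrogen. Its cyano group is made of C6 and N7, joined by a triple bond, with C6 attached to that ring.

Now read the right side. The product holds a new five-membered ring of three nitrogens and two carbons. Going round it, the atoms run C3, N4, N5, C6, N7. Each new bond joins one end of the chain to one end of the cyano group: C3 goes to N7, and N5 goes to C6. C3 keeps its methyl group, N5 its phenyl ring, and C6 the ring it came with. C3-N4 and N7-C6 are drawn as triple bonds on the left, and on the right both are bonds of the new ring. Every atom of both molecules stays in the product.

With the structures read, we can walk along the path. What follows is electronic energy at B3LYP-D3(BJ)/def2-SVP in the gas phase, with each barrier counted from the complex of the two partners, wherever nothing else is named. Bond orders are Wiberg bond orders in the IAO basis.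

Fix your eye on C3-N7 and N5-C6. Once 24% of the stretch of the path in which the bonds change lies behind, the electronic energy at B3LYP-D3(BJ)/def2-SVP in the gas phase has come to 11.3 kcal/mol above the complex of the two partners; C3-N7 measures 2.15 Å (bond order 0.23), N5-C6 measures 2.34 Å (0.17).

Where does the transition state lie? 28% of the stretch of the path in which the bonds change lies before the transition state.

And judged by the two forming bonds, how far along is it? Early or late is judged here by the bond orders: on average the two forming bonds have come 18% of their way at the transition state (early under 40%, late over 60%), which makes it early; the place on the way, in per cent of the stretch, is a second measure.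

How high is the barrier there? The calculation gives a barrier that comes to 11.4 kcal/mol above the complex of the two partners, in electronic energy at B3LYP-D3(BJ)/def2-SVP in the gas phase. Beside it stands a barrier that comes to 12.4 kcal/mol above the complex of the two partners, in electronic energy at ωB97M-V/def2-TZVP//B3LYP-D3(BJ)/def2-SVP in the gas phase. The path runs in one stage.

Turn again to C3-N7 and N5-C6. Once 96% of the stretch of the path in which the bonds change lies behind, the electronic energy at B3LYP-D3(BJ)/def2-SVP in the gas phase has come to 51.8 kcal/mol below the complex of the two partners; C3-N7 measures 1.39 Å (bond order 1.24), N5-C6 measures 1.49 Å (1.11). At 96% of that stretch the path is not yet at its end: the energy there lies 18.0 kcal/mol above the minimum at the product end of the path. The calculation finds a reaction energy of -69.8 kcal/mol between the minima at the two ends of the path, in electronic energy at B3LYP-D3(BJ)/def2-SVP in the gas phase.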